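`C[c:4]1[n:5][cH:10][cH:8][n:9][n:11]1.CS[CH:2]=[CH2:1]>>CS[C@@H:2]1[C@:4]2(C)[N:5]=[CH:10][C@@H:8]([N:9]=[N:11]2)[CH2:1]1`

`c1ccc(-[c:4]2[n:5][cH:10][cH:8][n:9][n:11]2)cc1.CS[CH:2]=[CH2:1]>>CS[C@@H:2]1[C@:4]2(c3ccccc3)[N:5]=[CH:10][C@@H:8]([N:9]=[N:11]2)[CH2:1]1`

Read from left to right, both reactions drawn here are of one class: each is a Diels-Alder reaction of an azine with an alkene or allene.

Methyl vinyl sulfide is the alkene in both the methyl member and the phenyl member: a two-carbon unit with a terminal methylene carbon, C1, and a carbon, C2, that carries the methylthio group. The partner in both is a triazine, a six-membered ring of three carbon and three nitrogen atoms. Around that ring the atoms run C4, N5, C10, C8, N9, N11 and back to C4, so N9 and N11 are neighbours, C4 and C8 stand opposite each other, and C10 and C8 each bear one hydrogen. In both members two bonds form, C4-C2 and C8-C1, and no bond is drawn as breaking. C2-C1 drops to a single bond. N11-N9 rises to a double bond, and N5-C10 rises to a double bond. C4-N11, C4-N5, N9-C8 and C10-C8 each drop to a single bond. The one group that is changed sits on C4: a methyl group in the methyl member, and in the phenyl member a phenyl group joined through one of its ring carbons. C4 gains a bond in the reaction, so the group stands directly on a reacting atom. Each product is a bicycle with bridgeheads C4 and C8, linked by three two-atom bridges: N5-C10, N11-N9 and C2-C1. The methyl or phenyl group remains on bridgehead C4, and the methylthio group remains on C2.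

A gap is called only where it is larger than 1.0 kcal/mol; for either member a barrier is the height above the separated molecules; every barrier below is an electronic energy in the gas phase; each structure is the one optimised at B3LYP-D3(BJ)/def2-SVP, whatever the level of its energy.

At B3LYP-D3(BJ)/def2-SVP one finds a barrier of 17.7 kcal/mol for the methyl member and of 13.1 kcal/mol for the phenyl member: the two lie 4.6 kcal/mol apart, and the phenyl member has the lower barrier.

The barriers at ωB97M-V/def2-TZVP are 23.7 kcal/mol for the methyl member and 19.1 kcal/mol for the phenyl member; between the two lies a gap of 4.6 kcal/mol, the phenyl member being the lower.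

With the change of level the methyl member's barrier moves by +6.0 kcal/mol and the phenyl member's by +6.0 kcal/mol; the gap, the phenyl member's barrier less the methyl member's, stays at -4.6 kcal/mol: unchanged to the tenth.

Over 406 counted pairs, made of 314 reactions of this class, a single barrier moves by a median of 4.0 kcal/mol, the gap of a pair by a median of 0.6 kcal/mol, signs left aside; eight of ten gaps stay within 1.5 kcal/mol; counted over the 254 pairs whose gap is called at B3LYP-D3(BJ)/def2-SVP: the same order at ωB97M-V/def2-TZVP in 202, the other order in 7, too close to call in 45; this pair is among those counted.

As for a further pair of this class, what the gap is at B3LYP-D3(BJ)/def2-SVP serves as the estimate at ωB97M-V/def2-TZVP, and eight of ten stay within 1.5 kcal/mol of that; a barrier by itself moves by 4.0 kcal/mol in the median, at least twice as far as a gap (0.6 kcal/mol); what is counted is what the change of level does to a pair's gap, not the error of either level.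

For this pair the gap's move is 0.0 kcal/mol: within the 1.5 kcal/mol that covers eight cases of ten; the phenyl member has the lower barrier at B3LYP-D3(BJ)/def2-SVP and at ωB97M-V/def2-TZVP alike: the order holds.

How often such an estimate holds was counted on some computed cases of the class; for further cases it may hold less often.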